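The drawing `N#CC[N:5]=[N+:3]=[N-:2].Brc1ccc([C:8]#[CH:7])cc1>>N#CC[n:5]1[n:3][n:2][cH:7][c:8]1-c1ccc(Br)cc1` puts a cyanomethyl group on N5 and a bromophenyl group on C8, while N2 is the terminal atom of the three-nitrogen chain and C7 carries a hydrogen. As drawn, from left to right, this step is a 1,3-dipolar cycloaddition of an azide to an alkyne. Partner A is `N#CC[N:5]=[N+:3]=[N-:2]`, which bears N2, N3 and N5, and partner B is `[CH:7]#[C:8]c1ccc(Br)cc1`, which bears C7 and C8. Two bonds form, N5-C8 and N2-C7, and they close a ring of five atoms: N5, N3, N2, C7 and C8. In the product, the cyanomethyl group on N5 and the bromophenyl group on C8 stand on neighbouring ring atoms, and C7 keeps its hydrogen.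

The forecaster reasoned that the cyano group would pull electron density from the azide and make N2 its more electrophilic end. It reasoned that the bromophenyl group would leave C7 the more nucleophilic and more exposed site of partner B. From that pairing one would expect N2-C7 to be further along than N5-C8 at the transition state. The forecaster expected N5-C8 to be the longer contact there, since that bond would have to form between the two substituted atoms. The forecaster judged that the two partners would offer limited activation. It expected the neighbouring aryl and cyanomethyl groups to add a further cost to the barrier.

Now the transition state itself. The path runs in one stage. The reacting atoms form a ring of five atoms at the transition state. The optimised structure has lengths of 2.27 Å for N5-C8 and 2.11 Å for N2-C7 at the transition state. As to the N5-C8 distance, the forecast of 2.35 Å for N5-C8 turned out 0.08 Å too long, which counts as a hit. The forecast of 2.15 Å for N2-C7 turned out 0.04 Å too long, which counts as a hit. The new bonds of the product come to N5-C8 at 1.37 Å at the product end of the path and N2-C7 at 1.36 Å.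

Bond orders are Wiberg bond orders in the IAO basis and charges are IAO charges, at B3LYP-D3(BJ)/def2-SVP. The saddle point shows N2-C7 with a bond order of 0.34 at the transition state and N5-C8 with a bond order of 0.23. The bonds already present in the two partners stand at N5-N3 with a bond order of 1.43, N3-N2 with a bond order of 2.13 and C8-C7 with a bond order of 2.50. N5-C8 has made 19% of its change in bond order, and N2-C7 has made 25% of its change in bond order. The calculation assigns a synchronicity of 0.86 at the transition state. The blind forecast that N2-C7 would be further along than N5-C8 at the transition state has the numbers leaning in its favour: they put N2-C7 ahead, though not by enough on every measure for a firm call. The two forming bonds have made 22% of their change in bond order on average at the transition state, and this is an early transition state.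

How high is the barrier? Energies are given in electronic energy with zero-point energy at ωB97M-V/def2-TZVP//B3LYP-D3(BJ)/def2-SVP in the gas phase and a barrier is counted from the complex of the two partners, unless something else is named. The calculation gives a 23.5 kcal/mol barrier in electronic energy with zero-point energy above the complex of the two partners at ωB97M-V/def2-TZVP//B3LYP-D3(BJ)/def2-SVP in the gas phase for this step. The blind forecast of 24.0 kcal/mol for the barrier in electronic energy with zero-point energy above the complex of the two partners at ωB97M-V/def2-TZVP//B3LYP-D3(BJ)/def2-SVP in the gas phase turned out 0.5 kcal/mol too high, which counts as a hit.

What does it cost to bend each partner into shape? The electronic distortion energy of partner B at B3LYP-D3(BJ)/def2-SVP in the gas phase, 7.4 kcal/mol, is smaller than that of partner A, 19.6 kcal/mol. Against these costs stands an electronic interaction energy of -15.3 kcal/mol between the two distorted partners at the transition state at B3LYP-D3(BJ)/def2-SVP in the gas phase. Which partner gives electrons at the transition state? Partner B has given up 0.03 e of charge at the transition state, and partner A has taken up 0.03 e of charge at the transition state. For the frontier orbitals, the gap from the HOMO of partner B to the LUMO of partner A at B3LYP-D3(BJ)/def2-SVP, 5.0 eV, is smaller than the gap from the HOMO of partner A to the LUMO of partner B at B3LYP-D3(BJ)/def2-SVP, 6.5 eV. The step ends at `N#CCn1nncc1-c1ccc(Br)cc1`, with a reaction energy that comes to -62.8 kcal/mol in electronic energy with zero-point energy between the minima at the two ends of the path at ωB97M-V/def2-TZVP//B3LYP-D3(BJ)/def2-SVP in the gas phase.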